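Question: for the rearrangement `C[C:6](=[CH2:1])[O:9][CH2:8]/[CH:7]=[CH:2]/c1cccnc1>>C[C:6]([CH2:1][C@@H:2](c1cccnc1)[CH:7]=[CH2:8])=[O:9]`, running through a boat-shaped ring of six reacting atoms, say where the bonds change along the path and how high the barrier is.

Start with the drawn structures. In the reactant `C[C:6](=[CH2:1])[O:9][CH2:8]/[CH:7]=[CH:2]/c1cccnc1`, C6 carries a methyl group, the methylene end C1 and the ether oxygen O9. O9 is joined to the allylic methylene C8, C8 to C7, and C7 to C2 by a double bond. C2 carries the pyridyl ring. In the product `C[C:6]([CH2:1][C@@H:2](c1cccnc1)[CH:7]=[CH2:8])=[O:9]`, C1-C2 is the new bond and O9-C8 is lost. C6-O9 rises to a double bond, and C8-C7 rises to a double bond. C1-C6 drops to a single bond, and C7-C2 drops to a single bond. C2 thereby turns into a stereocentre that still bears the pyridyl ring, and C6 turns into the carbon of a methyl ketone.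

What would one expect from these structures alone? The forecaster reasoned that all six atoms would shift in one continuous pericyclic event, so that no intermediate should appear. The forecaster argued that the boat arrangement should cost extra energy compared with a chair. It reasoned that the methyl group on C6 would help the forming carbonyl group, and that the pyridyl ring could stabilise whatever character develops at C2. It thought that closeness of these two groups across the boat would partly cancel those benefits, and from this balance it guessed its barrier. The forecaster thought that the oxygen end would be stabilised as it departs, and that the pyridyl ring should support a dissociative saddle point, so the ether bond was expected to give way before the carbon-carbon bond closes. The saddle point itself was expected in the middle of the path.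

Now the computed path, with two conventions stated at the outset: bond orders are Wiberg bond orders in the IAO basis, and what follows is electronic energy at B3LYP-D3(BJ)/def2-SVP in the gas phase wherever nothing else is named, with each barrier counted from the minimum at the reactant end of the path.

Look at the two ends of the six-atom chain and at the ether bond at the start of the bond changes: 1% into the stretch of the path in which the bonds change, the electronic energy at B3LYP-D3(BJ)/def2-SVP in the gas phase stands at 14.8 kcal/mol above the minimum at the reactant end of the path; C1-C2 is 2.75 Å long (bond order 0.03), O9-C8 is 1.49 Å long (0.87).

The top of the path is next. The calculation finds a 28.5 kcal/mol barrier in electronic energy above the minimum at the reactant end of the path at B3LYP-D3(BJ)/def2-SVP in the gas phase. A single-point energy on the same geometries yields a 34.9 kcal/mol barrier in electronic energy above the minimum at the reactant end of the path at ωB97M-V/def2-TZVP//B3LYP-D3(BJ)/def2-SVP in the gas phase. On the height, the blind forecast of 31.0 kcal/mol for the barrier in electronic energy above the minimum at the reactant end of the path at B3LYP-D3(BJ)/def2-SVP in the gas phase was 2.5 kcal/mol too high.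

Where does the top lie? The transition state comes at 42% of the stretch of the path in which the bonds change. The blind forecast that the transition state would be central holds: judged by how far the bond changes have come, the transition state is central.

Which of the two bonds moves first? O9-C8 reaches half of its change at 34% of the stretch of the path in which the bonds change, whereas C1-C2 reaches half of its change at 59% of that stretch. As for the sequence, the blind forecast that O9-C8 would change before C1-C2 along the path holds: along the path O9-C8 changes before C1-C2.

At the product end, look at the same two atom pairs again: 99% into the stretch of the path in which the bonds change, the electronic energy at B3LYP-D3(BJ)/def2-SVP in the gas phase stands at 2.5 kcal/mol above the minimum at the reactant end of the path; C1-C2 is 1.70 Å long (bond order 0.88), O9-C8 is 2.52 Å long (0.02).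

Concerning the course between these ends, the blind forecast that the path would run in one stage holds: the path has a single stage.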